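The bonds to make and break can be read off the labels in `C[Si](C)(C)[c:3]1c(=O)o[cH:8][cH:2][cH:4]1.Br[C:6]#[CH:1]>>C[Si](C)(C)[C@@:3]12C(=O)O[C@@H:8]([CH:2]=[CH:4]1)[CH:1]=[C:6]2Br`. The step drawn here, read from left to right, is a Diels-Alder reaction of a 2-pyrone with an alkyne. On the left stand two molecules. The first, `C[Si](C)(C)[c:3]1[cH:4][cH:2][cH:8]oc1=O`, is the pyrone, a ring lactone with a trimethylsilyl group on C3 and a hydrogen on C8, the ring carbon bonded to the ring oxygen. The second, `[CH:1]#[C:6]Br`, is a two-carbon alkyne with bromine on C6 and hydrogen on C1. On the right stands one molecule, `C[Si](C)(C)[C@@:3]12[CH:4]=[CH:2][C@@H:8]([CH:1]=[C:6]1Br)OC2=O`, a bicyclic lactone. Two bonds form. C3-C6 joins the silyl-bearing ring carbon to the bromine-bearing end of the alkyne, and C8-C1 joins the ring carbon beside oxygen to the hydrogen-bearing end. As drawn, no bond between two atoms is lost. In the ring, C3-C4 drops to a single bond and C2-C8 drops to a single bond, while C4-C2 rises to a double bond. C6-C1, a triple bond on the left, is a double bond on the right. C3 and C8 are the two bridgehead atoms of the product, and each is a stereocentre as drawn. The lactone unit, C4-C2 and C6-C1 are the three two-atom bridges between them. The geometries, the harmonic frequencies and the energies all come from one level, B3LYP-D3(BJ)/def2-SVP in the gas phase; throughout this class two molecules become one; both reaction energies are differences between the separate, relaxed molecules of the two sides, product side less reactant side; each species counts as an ideal gas at 1 atm, 298.15 K. For this step the calculation gives a reaction energy of -39.8 kcal/mol in electronic energy and of -23.1 kcal/mol in free energy: its correction is +16.7 kcal/mol. The entropy term alone comes to +14.4 kcal/mol: the product is one molecule where two moved and turned freely, and that motion is now vibration; beside the entropy term stands +2.3 kcal/mol of zero-point energy and thermal enthalpy. Over 22,021 computed steps of every class in which two molecules become one (up to 28 non-hydrogen atoms), the median correction is +18.1 kcal/mol, four in five from +16.1 kcal/mol to +19.7 kcal/mol; without a class to go by, the estimate is the electronic reaction energy plus 18.1 kcal/mol, give or take 2.0 kcal/mol. That count is mostly of cycloadditions, though, and a whole class of any kind can lie outside its margin, often at about 15 kcal/mol. Within the class, over 389 counted steps, the correction has its median at +18.1 kcal/mol; +16.6 kcal/mol to +18.9 kcal/mol holds four of five; this step lies inside that range. With the class known, add 18.1 kcal/mol to a further step's electronic reaction energy to get the one in free energy, with a margin of 1.5 kcal/mol (how far that range reaches from its median); what the margin covers is the correction's spread, not the error of a reaction energy. For this step the coarser estimate is -21.7 kcal/mol, the computed value -23.1 kcal/mol: 1.4 kcal/mol away, inside the coarser rule's margin of 2.0 kcal/mol. By the class's median, -39.8 kcal/mol plus 18.1 kcal/mol, the estimate for this step is -21.7 kcal/mol: a gap of 1.4 kcal/mol to the computed -23.1 kcal/mol, inside the class's margin of 1.5 kcal/mol; of the two rules neither lands nearer.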